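Take nothing on trust and begin with the step as drawn: `O(c1cc(ccc1O)-c1cc[n:9]c2c1c(C)nn2-c1ccc(F)cc1)C.C[CH2:7][Br:2]>>c1cc(c(OC)cc1-c1c2c(nn(c2[n+:9](cc1)[CH2:7]C)-c1ccc(F)cc1)C)O.[Br-:2]`. N9 is the nitrogen of the six-membered ring, and it is flanked by an unsubstituted ring carbon and by a fusion carbon. That fusion carbon bears the ring nitrogen carrying the fluorophenyl group. The ring carbon para to N9 bears the hydroxy-methoxyphenyl group. C7 is a methylene carbon with a methyl group and Br2 on it. N9-C7 forms and C7-Br2 breaks. The product has a formal positive charge on N9, beside a bromide ion. The step is an SN2 attack on an alkyl halide by the ring nitrogen of a pyridine-type ring.

How high is the barrier of this step? And when somebody quotes one, what kind of energy is it, and counted from where? One has to know what a number counts, and here it is this: gas-phase electronic energy is meant, measured from the separate molecules, unless said otherwise. OrbMol v2 (a neural network potential) produced the coordinates and energies. On that footing the step has a 31.1 kcal/mol barrier in electronic energy above the isolated molecules. The path was traced from one starting conformer.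

A bare electronic energy holds nothing of the vibrations. What does the barrier look like once they enter? The treatment of low modes after Grimme gives each vibration an entropy between that of a harmonic oscillator and that of a free rotor, closer to the rotor the softer the vibration, while zero-point energy and enthalpy stay harmonic. Free energy (1 atm, 298 K, low modes after Grimme) in place of electronic energy raises the barrier from the separate molecules by 12.7 kcal/mol. The same saddle point now carries a 43.8 kcal/mol barrier in free energy above the isolated molecules.

There remains the question of where the count begins. Are the two molecules taken apart, or taken as they lie beside each other? Counting from the complex of the two partners instead of the separated molecules adds 5.0 kcal/mol to the electronic barrier. Counted that way, this step has a 36.1 kcal/mol barrier in electronic energy above the two partners' complex. Turning to the other kind of energy on this count, the saddle point stands at a 36.7 kcal/mol barrier in free energy above the partners' complex. The potential was trained to match ωB97M-V with def2-TZVPD.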